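In this case the forecaster could see the structures of the two reactants, the bonds that change, and what was asked; it could see no number from the calculation. The reaction as drawn is `Cc1nc(C)n(-c2cc(C)c3nc([O-])ccc3c2)c1[S@+:4](C)[O-:3].[CH3:1][Cl:2]>>Cc1nc(C)n(-c2cc(C)c3nc([O-])ccc3c2)c1[S@+:4](C)[O:3][CH3:1].[Cl-:2]`.

As drawn, the step is a substitution of halide by an anion.

In the substrate, S4 bears a methyl group, a carbon of a five-membered ring, and O3. S4 carries a formal positive charge and O3 a formal negative one. The fused bicyclic ring carries a second formal negative charge on an oxygen, on both sides of the reaction. Two bonds change as drawn: O3-C1 forms and C1-Cl2 breaks. In the product, O3 carries the methyl carbon C1, and Cl2 stands alone as chloride.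

The forecaster reasoned that O3 would attack C1 from the back and expel chloride. The forecaster argued that charge separation would be the main difficulty. It reasoned that the remote ring oxygen should ease the step, because the positive charge developing at sulfur should be stabilised. The forecaster thought that chloride would leave only moderately well and that the oxygen would attack only moderately well. It reasoned that the entropy lost in bringing two species together should come on top of the electronic barrier. The forecaster assumed that the step would be uphill and that charge would have to move onto chlorine. It concluded that the transition state should be late. The forecaster expected a stretched C1-Cl2 and an O3-C1 that would remain long.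

The source of both geometries and energies is OrbMol v2, which is a neural network potential. Numbers mean gas-phase free energy (low modes after Grimme, 298 K, 1 atm), measured from the separate molecules, except where stated.

The overall step carries a 59.8 kcal/mol reaction energy between the separated, relaxed molecules of the two sides. For the climb to the saddle point, the calculation gives a barrier of 39.8 kcal/mol. The blind forecast of 31.0 kcal/mol for the barrier lies 8.8 kcal/mol under the calculated value. The path began from one initial conformer.

The geometry of the saddle point comes next. GFN2-xTB provided the Wiberg bond orders and the charges. Among the bonds of the reacting centre, the computation returns O3-C1 with a bond order of 0.50 at the saddle, C1-Cl2 with a bond order of 0.36 and S4-O3 with a bond order of 1.47.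

On the chlorine side, the chloromethane has C1-Cl2 measuring 1.79 Å at the reactant end of the path, and the saddle point has C1-Cl2 measuring 2.45 Å at the saddle. The guess of 2.30 Å for C1-Cl2 is 0.15 Å shorter than the calculated value.

On the oxygen side, the product has an O3-C1 separation of 1.46 Å at the product end of the path, and the saddle point has O3-C1 measuring 1.79 Å in the transition structure. The guess of 1.92 Å for O3-C1 is 0.13 Å longer than the calculated value. The potential aims to copy ωB97M-V in def2-TZVPD.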